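When an azide adds across this nitroalkene, which alkene carbon ends up bonded to the nitrogen that carries the isopropyl group? The azide `CC(C)[N:4]=[N+:6]=[N-:8]` bears its isopropyl group on N4, and N8 is its terminal nitrogen. The partner `C/[CH:5]=[CH:3]\[N+](=O)[O-]` bears the nitro group on C3 and a methyl group on C5. Each of the two carbons can meet either end of the azide, and the fork comes from that alone.

One path is drawn as `CC(C)[N:4]=[N+:6]=[N-:8].C/[CH:5]=[CH:3]\[N+](=O)[O-]>>CC(C)[N:4]1[N:6]=[N:8][C@H:3]([N+](=O)[O-])[C@@H:5]1C`. There N4-C5 and N8-C3 form, and the nitro-bearing carbon comes to stand at the terminal nitrogen. The rival path is drawn as `CC(C)[N:4]=[N+:6]=[N-:8].C/[CH:5]=[CH:3]\[N+](=O)[O-]>>CC(C)[N:4]1[N:6]=[N:8][C@H:5](C)[C@@H:3]1[N+](=O)[O-]`. Here N4-C3 and N8-C5 form, and the nitro-bearing carbon comes to stand at the substituted nitrogen. On either path N4-N6 drops to a single bond, the carbon-carbon double bond of the partner drops to a single bond, and a five-membered ring closes. The same atoms take part in both; what differs is which carbon meets which nitrogen.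

Three questions stay open. How far has each new bond come at each transition state? How high is each barrier above the common zero, and what gap separates the two? What reaction energy stands at the end of each path?

At each transition state the reacting atoms form a ring of five atoms. One product is `CC(C)[N:4]1[N:6]=[N:8][C@H:3]([N+](=O)[O-])[C@@H:5]1C`. The saddle point on its path shows N4-C5 at 2.05 Å and N8-C3 at 2.18 Å at the transition state of the nitro-bearing carbon at terminal nitrogen path. How far have these bonds come in electronic terms? The bond orders are of Wiberg's kind, in the IAO basis, at B3LYP-D3(BJ)/def2-SVP. On that measure, N4-C5 has made 41% of its change in bond order at the transition state of the nitro-bearing carbon at terminal nitrogen path, and N8-C3 has made 33% of its change in bond order.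

The other product is `CC(C)[N:4]1[N:6]=[N:8][C@H:5](C)[C@@H:3]1[N+](=O)[O-]`. The saddle point on its path shows N4-C3 at 2.12 Å and N8-C5 at 2.01 Å at the transition state of the nitro-bearing carbon at substituted nitrogen path. On the same measure, N4-C3 has made 33% of its change in bond order, and N8-C5 has made 45% of its change in bond order.

The energies come next. Unless something else is named, an energy here is an electronic energy at ωB97M-V/def2-TZVP on geometries from B3LYP-D3(BJ)/def2-SVP in the gas phase, and a barrier is counted from the separated molecules. For the two saddle points, from the nitro-bearing carbon at terminal nitrogen path to the nitro-bearing carbon at substituted nitrogen path the barrier in electronic energy above the separated molecules at ωB97M-V/def2-TZVP//B3LYP-D3(BJ)/def2-SVP in the gas phase goes up by 1.1 kcal/mol, from 16.6 kcal/mol to 17.7 kcal/mol. In the calculation, the nitro-bearing carbon at terminal nitrogen path is favoured over the nitro-bearing carbon at substituted nitrogen path, of the paths computed. That verdict is tied to ωB97M-V/def2-TZVP, and the levels tried divide over which path they name. One of those levels supplied the geometries: the barrier in electronic energy above the separated molecules at B3LYP-D3(BJ)/def2-SVP in the gas phase on the nitro-bearing carbon at terminal nitrogen path, 11.1 kcal/mol, and that on the nitro-bearing carbon at substituted nitrogen path, 10.7 kcal/mol, are about the same.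

How do the two saddle points compare in shape? Taking the two new bonds of each in turn, N8-C3 at the transition state of the nitro-bearing carbon at terminal nitrogen path, 2.18 Å, is longer than N4-C5, 2.05 Å, and N8-C5 at the transition state of the nitro-bearing carbon at substituted nitrogen path, 2.01 Å, is shorter than N4-C3, 2.12 Å. And where does each saddle point stand along its path? The transition state is early in both paths.

The two products remain to be set side by side, each measured against the same pair of starting molecules. The reaction energy in electronic energy between the separate, relaxed molecules of the two sides at ωB97M-V/def2-TZVP//B3LYP-D3(BJ)/def2-SVP in the gas phase on the nitro-bearing carbon at terminal nitrogen path, -30.0 kcal/mol, is higher than that on the nitro-bearing carbon at substituted nitrogen path, -33.7 kcal/mol.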